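I begin with the drawing: `[CH:7]#[C:6]COc1c(Cl)cc(Cl)c(N2C(C(=C(C)C)OC2=O)=O)c1.[N-:9]=[N+:4]=[N:8]Cc1ccc(F)cc1>>C1(=O)N(C(=O)C(O1)=C(C)C)c1cc(c(Cl)cc1Cl)OC[c:6]1[cH:7][n:9][n:4][n:8]1Cc1ccc(F)cc1`. I read the groups atom by atom. C7 carries one hydrogen and nothing else. C6 carries the methylene group, and that group ties it through an ether oxygen to the dichlorophenyl ring. N8 carries the fluorobenzyl group. N4 sits in the middle of the azide. N9 is its bare terminal nitrogen. Which bonds must form? C7-N9 forms and C6-N8 forms. I commit to that reading.

In kind, the step is a cycloaddition of an azide to a terminal alkyne that gives the 1,5-triazole.

What would one guess from the structures? The forecaster was given the structures, the changing bonds, the method and what was asked, but no number. The forecaster expected the main cost to lie in bending the azide and the alkyne. It reasoned that contacts between the two aryl partners would be partly lost at the transition state. The forecaster judged that this loss would add to the barrier. On the lengths, the forecaster assumed that the bond to the substituted nitrogen N8 should be the shorter one. It thought that contact between the tether on C6 and the benzyl group on N8 would only reduce that edge. The forecaster concluded that C6-N8 would be the shorter bond and C7-N9 slightly longer. Behind the energies and structures stands a neural network potential, OrbMol v2. The potential was built to copy ωB97M-V/def2-TZVPD. Energies and geometries both carry a correction from a small network trained on related steps at the potential's target DFT level.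

Now I go to the transition state and look at the forming bonds. The optimised structure has 2.10 Å for C7-N9 and 2.16 Å for C6-N8 in the transition state. On the bond to the terminal nitrogen, the forecast of 2.20 Å for C7-N9 was 0.10 Å too long. The forecast of 2.10 Å for C6-N8 turned out 0.06 Å too short.

How far have the bonds changed there? GFN2-xTB gave both the charges and the Wiberg bond orders. The new bonds show a C7-N9 bond order of 0.29 in the transition structure and a C6-N8 bond order of 0.24. In the alkyne and the azide I read a C7-C6 bond order of 2.58 and an N4-N9 bond order of 2.08. Which partner gives electrons? The substrate has given up electron density at the transition state, and the fluorobenzyl azide has taken up electron density at the transition state. The product has C7-N9 measuring 1.36 Å in the path's last minimum and C6-N8 at 1.35 Å at the end of the path.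

Now the energy. The measure is gas-phase electronic energy, from the two partners' complex. The calculation gives a barrier of 25.0 kcal/mol. The blind guess of 25.0 kcal/mol for the barrier came out right to the printed digit. The last figure I want is an energy of reaction of -69.3 kcal/mol between the minima at either end. The barrier starts from a single conformer and arrangement of the partners, and a lower one may exist.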